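`CC(C)/[CH:7]=[S+:9]/[O-:4].O=[N+]([O-])c1ccc([C:5]#[CH:1])cc1>>CC(C)[C@H:7]1[S:9][O:4][CH:1]=[C:5]1c1ccc([N+](=O)[O-])cc1`

`CC(C)/[CH:7]=[S+:9]/[O-:4].CC(C)(C)[C:5]#[CH:1]>>CC(C)[C@H:7]1[S:9][O:4][CH:1]=[C:5]1C(C)(C)C`

One class holds both reactions shown: taken from left to right as drawn, either one is a 1,3-dipolar cycloaddition of a sulfine (a thiocarbonyl oxide) to an alkyne.

Same in both: the sulfine on the left-hand side, with an isopropyl group and one hydrogen on C7, a double bond between C7 and S9, and O4 attached to S9, drawn with a positive charge on S9 and a negative charge on O4. Its partner on the left is a terminal alkyne, with a triple bond between C5 and C1 and a hydrogen on C1. The right-hand side of each reaction is one neutral molecule, a five-membered ring running C7, S9, O4, C1, C5 and back to C7.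

Two bonds on the right-hand side are absent on the left: C7-C5 forms and O4-C1 forms, and these close the ring. C7-S9 drops to a single bond. C5-C1 is a triple bond on the left and a double bond on the right. The formal charges on S9 and O4 are gone.

The one group that changes is the substituent on C5: 4-nitrophenyl in the 4-nitrophenyl member, tert-butyl in the tert-butyl member. On the left it sits directly on C5, an alkyne carbon whose bonds change, next to C1. On the right it is still on C5, now a ring carbon, next to both C1 and C7. The 4-nitrophenyl group is attached through a carbon of its benzene ring, with the nitro group at the para position. The tert-butyl group is attached through a carbon bearing three methyl groups.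

Neither the kind of energy nor the level changes: each number is an electronic reaction energy at B3LYP-D3(BJ)/def2-SVP; the same structures, those optimised in the gas phase, are used in both media; lower means further towards the negative; at 1.0 kcal/mol or less apart, two reaction energies are too close to call; for both members the reaction energy is taken between the separate, relaxed molecules of the two sides, right-hand side less left-hand side.

For the reaction energy in the gas phase the calculation returns -67.3 kcal/mol for the 4-nitrophenyl member and -62.8 kcal/mol for the tert-butyl member: the 4-nitrophenyl member is lower in reaction energy by 4.5 kcal/mol.

Taken in a conductor-like polarizable continuum model of acetonitrile, the reaction energy is -63.6 kcal/mol in the 4-nitrophenyl member's case and -58.0 kcal/mol in the tert-butyl member's: the 4-nitrophenyl member is lower in reaction energy by 5.6 kcal/mol.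

The difference, the tert-butyl member's reaction energy less the 4-nitrophenyl member's, is itself a reaction energy: that of a formal exchange, the tert-butyl member's reaction run forwards and the 4-nitrophenyl member's run backwards.

As the medium changes, the 4-nitrophenyl member's reaction energy shifts by +3.7 kcal/mol, the tert-butyl member's by +4.8 kcal/mol; the difference between the two changes by 1.1 kcal/mol, from +4.5 kcal/mol to +5.6 kcal/mol.

The count for this class covers 566 pairs built from 461 reactions: a pair's difference changes by a median of 0.5 kcal/mol, against 4.7 kcal/mol for a reaction energy alone, both as sizes; in eight pairs out of ten the change is 1.0 kcal/mol or less; a lower member is named in the gas phase in 435 pairs; in the conductor-like model of acetonitrile that member stays lower in 411, gives way in 1, and the call is too close in 23; this pair was itself counted.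

Looking ahead to the next pair of this class, take the difference as it stands in the gas phase and use that value in the conductor-like model of acetonitrile: eight pairs out of ten stay within 1.0 kcal/mol; of the 435 ranked pairs the ranking survives in 411; the 0.5 kcal/mol of a difference compares with 4.7 kcal/mol for a reaction energy on its own: at least double; agreement between the two settings is counted; the accuracy of the continuum model is a separate matter.

This pair: a change of 1.1 kcal/mol in the difference, outside the 1.0 kcal/mol that covers eight pairs in ten; the ranking is the same both times: the 4-nitrophenyl member lies lower in the gas phase and in the conductor-like model of acetonitrile.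

How often such an estimate holds was counted on some computed cases of the class; for further cases it may hold less often.

The def2-SVP basis is too small for the bonds of oxidised sulfur. On the same geometries the more reliable ωB97M-V/def2-TZVP gives gas-phase reaction energies of -53.2 kcal/mol for the 4-nitrophenyl member and -49.6 kcal/mol for the tert-butyl member.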